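Start with what you can read off the drawing, the groups on and next to the reacting atoms: `C[N:8](C)[C:5](=O)[C:9](C)(C)[OH:1]>>C[N:8](C)[C:9](C)(C)[C:5](=O)[OH:1]`. This step is classed by the bonds that change in it: a carbon-nitrogen bond forms, a carbon-oxygen bond forms, a carbon-nitrogen bond breaks and a carbon-oxygen bond breaks; the other members are steps that start from one molecule, taken from two public data sets and computed anew, that share this pattern. Of a structure only the changing bonds, and which of them have an atom in common, decide on membership; 10 non-hydrogen atoms is the largest member's size.

What do you see in the reactant? It is a hydroxy amide. N8 carries two methyl groups and its third bond goes to the carbonyl carbon C5: this is a dimethylamide group. Next to C5 stands C9, which bears two methyl groups and the hydroxyl oxygen O1, and you will find no hydrogen on C9. Which bonds have to change to reach the product? Look at the nitrogen, where N8-C5 breaks and C9-N8 forms. Now look at the oxygen, where C9-O1 breaks and C5-O1 forms. How many atoms do these four bonds involve? Just four: C5, N8, C9 and O1. At the saddle point these reacting atoms form a ring of four atoms. And what is new in the product? It is an amino acid: N8 is now a tertiary amine nitrogen bonded to C9, and C5 bears O1 as the hydroxyl oxygen of a carboxylic acid group.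

Electronic energies in the gas phase, barriers from the minimum at the reactant end of the path; both levels on geometries from B3LYP-D3(BJ)/def2-SVP. The barrier of this step: 81.1 kcal/mol at M06-2X/def2-TZVP; 77.9 kcal/mol at ωB97M-V/def2-TZVP; the move, -3.2 kcal/mol. Its class, 107 steps computed alike, has a median of -2.1 kcal/mol for that change, with eight of ten from -3.6 kcal/mol to -0.8 kcal/mol: this step lies inside that span. What carries over to a next step computed alike is the barrier at M06-2X/def2-TZVP plus the class's median, with an allowance of 1.5 kcal/mol, as an estimate of the barrier at ωB97M-V/def2-TZVP: eight of ten or more of the counted steps lay inside. For this step the sum of 81.1 kcal/mol and the median is 79.0 kcal/mol; the barrier at ωB97M-V/def2-TZVP is 77.9 kcal/mol, 1.1 kcal/mol away, within the allowance; without the median the distance is 3.2 kcal/mol. This step is one of the 107 steps counted.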